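Look at the two molecules before anything else. In `C[CH:6]=[O:5]` the carbonyl carbon C6 carries a methyl group and one hydrogen, and it is doubly bonded to O5. In `N=[C:4]=[NH:3]` the central carbon C4 is doubly bonded to two nitrogens, each bearing one hydrogen; N3 is one of them. The product `[H]/N=[C:4]1\[O:5][CH:6](C)[NH:3]1` is a four-membered ring that still has the second nitrogen outside it, doubly bonded to C4.

What has to happen? C6-N3 forms and O5-C4 forms. C6-O5 drops to a single bond, and N3-C4 drops to a single bond as well. At the saddle point the reacting atoms form a ring of four atoms. The saddle point and the minima on both sides of it were optimised at B3LYP-D3(BJ)/def2-SVP in the gas phase; each of the other levels you will meet is a single point on those structures.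

Now you need an energy, and with it a convention: barriers are counted from the separated molecules; unless something else is named they are given in electronic energy, in the gas phase, at B3LYP-D3(BJ)/def2-SVP.

Here are the questions. How high is the barrier of this ring closure? And by how much does the number differ when another level is applied to the same structures?

Start within the geometry's own level and take away one term: at B3LYP-D3(BJ)/def2-SVP, in electronic energy, the D3(BJ) dispersion term lowers the barrier, counted from the separated molecules, by 3.4 kcal/mol.

What does the next level do? In the calculation, set against B3LYP-D3(BJ)/def2-SVP, M06-2X/def2-TZVP//B3LYP-D3(BJ)/def2-SVP raises the barrier, counted from the separated molecules, by 3.1 kcal/mol, both in electronic energy in the gas phase.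

And the remaining one? Here, set against B3LYP-D3(BJ)/def2-SVP, ωB97M-V/def2-TZVP//B3LYP-D3(BJ)/def2-SVP raises the barrier, counted from the separated molecules, by 1.9 kcal/mol, both in electronic energy in the gas phase.

With the shifts told, you can take the barriers themselves in one row: keeping the structures of the saddle point and of the minima on both sides as B3LYP-D3(BJ)/def2-SVP gave them, the barrier in electronic energy above the separated molecules in the gas phase is 31.1 kcal/mol at B3LYP-D3(BJ)/def2-SVP, 34.5 kcal/mol at B3LYP/def2-SVP, 34.3 kcal/mol at M06-2X/def2-TZVP and 33.0 kcal/mol at ωB97M-V/def2-TZVP.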